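I start at the reactant end of the path, with two separate molecules. I write the step down: `COC(=O)[C:7](C#N)=[N+:3]=[N-:8].CC(=O)[C:2](C)=[CH2:1]>>COC(=O)[C@:7]1(C#N)[N:3]=[N:8][C@@:2](C)(C(C)=O)[CH2:1]1`. As drawn, from left to right, this step is a 1,3-dipolar cycloaddition of a diazo compound to an alkene.

Left partner first. C7 carries the methyl ester group and the cyano group, and it is doubly bonded to N3. N3 holds a formal plus charge and is doubly bonded to N8, the terminal nitrogen, which holds a formal minus charge. Now the right partner. C1 is a methylene end, doubly bonded to C2. C2 carries a methyl group and an acetyl group.

I pair the atoms up from the drawn product. C7 is joined to C1 there, and N8 is joined to C2, so two bonds form: C7-C1 and N8-C2. The ring in the drawn product has five atoms: C7, N3, N8, C2 and C1. C7-N3 drops to a single bond. C1-C2 drops to a single bond. N3 and N8 stay joined, and a double bond links them in the drawn product. Both formal charges are gone. C7 ends up bonded to C1, N3, the ester carbon and the cyano carbon. C2 ends up bonded to N8, C1, the methyl carbon and the acetyl carbon. C1 keeps its two hydrogens and becomes the ring methylene.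

Now the energies. What follows is electronic energy at B3LYP-D3(BJ)/def2-SVP in the gas phase, with each barrier counted from the complex of the two partners, wherever nothing else is named. For the bonds, bond orders are Wiberg bond orders in the IAO basis.

I watch the two pairs of atoms that must join, C7 with C1 and N8 with C2. 24% of the way along the stretch of the path in which the bonds change, the electronic energy at B3LYP-D3(BJ)/def2-SVP in the gas phase lies 20.7 kcal/mol above the complex of the two partners; C7-C1 measures 2.33 Å (bond order 0.20), N8-C2 measures 2.37 Å (0.16).

Where does the transition state lie on this stretch? 38% of the stretch of the path in which the bonds change lies before the transition state. How far have the bond changes come there? Judged by how far the bond changes have come at the transition state, 36% on average (under 40% early, over 60% late), the transition state is early; the per cent of the stretch says where it lies on the way, which is another measure. How high is the climb to it? In the calculation this is a 23.1 kcal/mol barrier at B3LYP-D3(BJ)/def2-SVP in the gas phase, in electronic energy, above the complex of the two partners. Beside it stands a 25.8 kcal/mol barrier at ωB97M-V/def2-TZVP//B3LYP-D3(BJ)/def2-SVP in the gas phase, in electronic energy, above the complex of the two partners. The path runs in one stage.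

Now I turn to the other side of the saddle point. The atoms to look at are again C7 and C1, N8 and C2. 76% of the way along the stretch of the path in which the bonds change, the electronic energy at B3LYP-D3(BJ)/def2-SVP in the gas phase lies 5.5 kcal/mol above the complex of the two partners; C7-C1 measures 1.68 Å (bond order 0.87), N8-C2 measures 1.90 Å (0.68). From the point at 76% of that stretch the energy has 18.8 kcal/mol yet to fall to the minimum at the product end of the path. The calculation gives a reaction energy of -13.3 kcal/mol at B3LYP-D3(BJ)/def2-SVP in the gas phase, in electronic energy, between the minima at the two ends of the path. On the same geometries the more reliable ωB97M-V/def2-TZVP gives this step a reaction energy of -21.2 kcal/mol.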